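`CC(C)(C)[C:4]#[N+:6][N-:5]C.FC(F)(F)[N:9]=[CH2:1]`

A tert-butyl group sits on C4 of `CC(C)(C)[C:4]#[N+:6][N-:5]C`, and a methyl group sits on N5, at the other end of the chain C4, N6, N5. As drawn, N6 carries a formal positive charge and N5 a formal negative charge, while C4 and N6 share a triple bond. In `FC(F)(F)[N:9]=[CH2:1]`, a trifluoromethyl group sits on N9, and C1 is a methylene end with two hydrogens, joined to N9 by a double bond. The reaction as drawn is `CC(C)(C)[C:4]#[N+:6][N-:5]C.FC(F)(F)[N:9]=[CH2:1]>>CC(C)(C)[C:4]1=[N:6][N:5](C)[CH2:1][N:9]1C(F)(F)F`. As drawn, from left to right, this step is a 1,3-dipolar cycloaddition of a nitrile imine to an imine. Two bonds form, C4-N9 and N5-C1, and each joins an end of the three-atom chain to an end of the imine. The methylene carbon C1 thus ends up between two nitrogens, N5 and N9. N9-C1 drops to a single bond. C4-N6 is drawn as a double bond in `C[N:5]1[CH2:1][N:9](C(F)(F)F)[C:4](C(C)(C)C)=[N:6]1`, and the formal charges on N5 and N6 are gone there. That product holds a five-membered ring made of two carbons and three nitrogens. Around it the atoms run C4, N6, N5, C1, N9. Each substituent stays on its atom: the tert-butyl group on C4, the methyl group on N5, the trifluoromethyl group on N9. N5 and N9 each end up with three neighbours.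

The path between these structures now needs numbers. The setting, unless another is named: electronic energy, B3LYP-D3(BJ)/def2-SVP, the gas phase, with a barrier measured from the complex of the two partners. Bond orders are Wiberg bond orders in the IAO basis and charges are IAO charges. Along the path the bonds change in one stage. How high is the barrier on this path? The calculation finds a barrier that comes to 1.7 kcal/mol above the complex of the two partners, in electronic energy at B3LYP-D3(BJ)/def2-SVP in the gas phase. Beside it stands a barrier that comes to 2.3 kcal/mol above the complex of the two partners, in electronic energy at ωB97M-V/def2-TZVP//B3LYP-D3(BJ)/def2-SVP in the gas phase. Where does the transition state lie on the path? 24% of the stretch of the path in which the bonds change lies before the transition state. How far have the two forming bonds come at the transition state? Early or late is judged here by the bond orders: on average the two forming bonds have come 20% of their way at the transition state (early under 40%, late over 60%), which makes it early; the place on the way, in per cent of the stretch, is a second measure.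

The atom pairs to look at on the path are C4 with N9 and N5 with C1. 25% into the stretch of the path in which the bonds change, the electronic energy at B3LYP-D3(BJ)/def2-SVP in the gas phase stands at 1.8 kcal/mol above the complex of the two partners; C4-N9 is 2.44 Å long (bond order 0.17), N5-C1 is 2.07 Å long (0.37). C4-N9 and N5-C1 are the bonds to read once more. 97% into that stretch the energy stands at -42.6 kcal/mol; C4-N9 is 1.52 Å long (bond order 0.94), N5-C1 is 1.47 Å long (0.97). The path goes on beyond the point at 97% of that stretch: the energy there is still 9.1 kcal/mol above the minimum at the product end of the path. The calculation gives a reaction energy of -51.7 kcal/mol between the minima at the two ends of the path, in electronic energy at B3LYP-D3(BJ)/def2-SVP in the gas phase.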